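What happens in this step, bond by bond, and how high is its barrier?

Let us begin with the drawing, and with what sits on each atom that reacts: `[Cl:3][C:2][Cl:6].CC(C)(c1cccc(C(F)(F)F)c1)[C:1]#[CH:8]>>CC(C)(c1cccc(C(F)(F)F)c1)[C:1]1=[CH:8][C@@:2]1([Cl:3])[Cl:6]`.

As drawn, from left to right, this step is an addition of a singlet carbene to an alkyne (a cyclopropene forms).

One partner, `[Cl:3][C:2][Cl:6]`, is the carbene. Its carbon, C2, carries two chlorine atoms, Cl3 and Cl6, and nothing else, which gives it two bonds as drawn. The other partner, `[CH:8]#[C:1]C(C)(C)c1cccc(C(F)(F)F)c1`, is the alkyne, and its triple bond joins C1 and C8. C8 stands at the end of the chain and carries one hydrogen atom. C1 carries a quaternary carbon, which holds two methyl groups and a benzene ring. That ring bears a trifluoromethyl group in the meta position to the quaternary carbon.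

Now take the changes one at a time. Two bonds form, and both end on the carbene carbon: C2-C8 forms, and C2-C1 forms. The triple bond between C1 and C8 becomes a double bond as drawn. No bond breaks in the drawing, and every atom of both partners stays in the one molecule that results. The methyl groups, the benzene ring and the trifluoromethyl group lie outside these changes, and the hydrogen atom stays on C8.

The product, `CC(C)([C:1]1=[CH:8][C:2]1([Cl:3])[Cl:6])c1cccc(C(F)(F)F)c1`, holds a new three-membered ring of C1, C2 and C8. The ring contains the double bond between C1 and C8, and C2, with four bonds now, bears both chlorine atoms.

On geometries from B3LYP-D3(BJ)/def2-SVP throughout: electronic energies in the gas phase, with barriers from the complex of the two partners. Counted from the separated molecules this step's barrier at B3LYP-D3(BJ)/def2-SVP is negative, -3.5 kcal/mol: the two first bind to a complex 6.9 kcal/mol below them, and the saddle point still lies below where they started; so the barriers here count from that complex. Keep basis-set superposition in mind: with a double-zeta basis, partners that sit close use each other's basis functions, so the complex and the saddle point both come out a few kcal/mol too low relative to the separated molecules. +3.8 kcal/mol: by so much this step's barrier moves from B3LYP-D3(BJ)/def2-SVP, 3.4 kcal/mol, to ωB97M-V/def2-TZVP, 7.2 kcal/mol. That move has a median of +3.5 kcal/mol in its class (111 steps computed alike) and runs from +2.4 kcal/mol to +5.5 kcal/mol in eight of ten: this step lies inside that span. Add the class's median to a barrier at B3LYP-D3(BJ)/def2-SVP: in eight of ten or more of these steps the sum lay within 2.0 kcal/mol of the barrier at ωB97M-V/def2-TZVP; on a next step of the class allow for as much. This step's own sum, 6.9 kcal/mol, misses its barrier at ωB97M-V/def2-TZVP by 0.3 kcal/mol: within the allowance; taken as it is, the barrier at B3LYP-D3(BJ)/def2-SVP misses that at ωB97M-V/def2-TZVP by 3.8 kcal/mol; this step is itself among the 111 steps counted.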